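What sits on the reacting atoms in `CC(=O)[C:2]#[N+:5][S-:4].CC[C:9]#[C:7]C(=O)OC>>CC[c:9]1[s:4][n:5][c:2](C(C)=O)[c:7]1C(=O)OC`? C2 carries an acetyl group and is bonded to N5, which bears the formal positive charge. S4, the other neighbour of N5, bears the formal negative charge. On the other partner, C7 carries the ester group and C9 carries an ethyl group. C2-C7 and S4-C9 are the new bonds. The product is drawn with a five-membered ring.

As drawn, from left to right, this step is a 1,3-dipolar cycloaddition of a nitrile sulfide to an alkyne.

What would one expect from the drawing alone? The forecaster reasoned that the dipole was fragile and that the alkyne bearing the ester group was a good partner. It inferred the height of the barrier from those two points. The forecaster argued that two pi bonds were traded for two sigma bonds and that a high-energy dipole was consumed. It also reasoned that the new ring would add stabilization to the reaction energy.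

How high is the saddle point, then? A convention has to come before any number: unless something else is named, an energy here is an electronic energy at ωB97M-V/def2-TZVP on geometries from B3LYP-D3(BJ)/def2-SVP in the gas phase, and a barrier is counted from the separated molecules. Under that convention the calculation finds a 5.2 kcal/mol barrier in electronic energy above the separated molecules at ωB97M-V/def2-TZVP//B3LYP-D3(BJ)/def2-SVP in the gas phase. The blind forecast of 12.0 kcal/mol for the barrier in electronic energy above the separated molecules at ωB97M-V/def2-TZVP//B3LYP-D3(BJ)/def2-SVP in the gas phase came out 6.8 kcal/mol too high.

But is that the only barrier worth quoting? Zero-point energy is the next thing to ask about, and here the saddle point stands at a 5.8 kcal/mol barrier in electronic energy with zero-point energy above the separated molecules at ωB97M-V/def2-TZVP//B3LYP-D3(BJ)/def2-SVP in the gas phase. Then comes a 5.6 kcal/mol barrier in enthalpy above the separated molecules at ωB97M-V/def2-TZVP//B3LYP-D3(BJ)/def2-SVP in the gas phase. What of free energy? The harmonic treatment yields an 18.6 kcal/mol barrier in free energy (harmonic, 1 atm) above the separated molecules at ωB97M-V/def2-TZVP//B3LYP-D3(BJ)/def2-SVP in the gas phase. Low modes can be handled another way, and that brings a 19.5 kcal/mol barrier in free energy (low modes after Grimme, 1 atm) above the separated molecules at ωB97M-V/def2-TZVP//B3LYP-D3(BJ)/def2-SVP in the gas phase.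

A free energy also needs a reference. The standard state says at which reference concentration of each species a free energy is counted, and for dissolved species that reference is a fixed molarity, where a gas is referred to a fixed pressure. The harmonic treatment now yields a 16.7 kcal/mol barrier in free energy (harmonic, 1 M) above the separated molecules at ωB97M-V/def2-TZVP//B3LYP-D3(BJ)/def2-SVP in the gas phase. The low-mode treatment yields a 17.6 kcal/mol barrier in free energy (low modes after Grimme, 1 M) above the separated molecules at ωB97M-V/def2-TZVP//B3LYP-D3(BJ)/def2-SVP in the gas phase.

Does the electronic barrier depend on the method? Keep the structures and change the level: with the saddle point and the minima on both sides kept as optimised at B3LYP-D3(BJ)/def2-SVP, the barrier in electronic energy above the separated molecules in the gas phase comes to 2.9 kcal/mol at B3LYP-D3(BJ)/def2-SVP, 12.2 kcal/mol at B3LYP/6-31G(d), 4.8 kcal/mol at PBE0-D3(BJ)/def2-TZVP, 6.3 kcal/mol at ωB97X-D/def2-SVP and 5.2 kcal/mol at ωB97M-V/def2-TZVP. Taking the levels one at a time, in electronic energy in the gas phase, the change from B3LYP-D3(BJ)/def2-SVP to B3LYP/6-31G(d)//B3LYP-D3(BJ)/def2-SVP raises the barrier, counted from the separated molecules, by 9.3 kcal/mol. Next, in electronic energy in the gas phase, the change from B3LYP-D3(BJ)/def2-SVP to PBE0-D3(BJ)/def2-TZVP//B3LYP-D3(BJ)/def2-SVP raises the barrier, counted from the separated molecules, by 1.9 kcal/mol. Finally, in electronic energy in the gas phase, the change from B3LYP-D3(BJ)/def2-SVP to ωB97X-D/def2-SVP//B3LYP-D3(BJ)/def2-SVP raises the barrier, counted from the separated molecules, by 3.4 kcal/mol.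

What happens once a solvent surrounds the molecules? For acetonitrile, going from the gas phase to a conductor-like polarizable continuum model of acetonitrile at B3LYP-D3(BJ)/def2-SVP, in electronic energy, raises the barrier, counted from the separated molecules, by 3.5 kcal/mol. A second model gives its own answer: going from the gas phase to the SMD (solvation model based on density) continuum model of acetonitrile at B3LYP-D3(BJ)/def2-SVP, in electronic energy, raises the barrier, counted from the separated molecules, by 4.4 kcal/mol. With the first model, going from the gas phase to a conductor-like polarizable continuum model of toluene at B3LYP-D3(BJ)/def2-SVP, in electronic energy, raises the barrier, counted from the separated molecules, by 1.8 kcal/mol. With the second, going from the gas phase to the SMD (solvation model based on density) continuum model of toluene at B3LYP-D3(BJ)/def2-SVP, in electronic energy, raises the barrier, counted from the separated molecules, by 3.4 kcal/mol.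

Where does the step lead? The path closes with a reaction energy of -74.6 kcal/mol in electronic energy between the minima at the two ends of the path at B3LYP-D3(BJ)/def2-SVP in the gas phase. The same two minima carry a reaction energy of -84.8 kcal/mol in electronic energy between the minima at the two ends of the path at ωB97M-V/def2-TZVP//B3LYP-D3(BJ)/def2-SVP in the gas phase. The separate molecules show a reaction energy of -94.0 kcal/mol in electronic energy between the separate, relaxed molecules of the two sides at ωB97M-V/def2-TZVP//B3LYP-D3(BJ)/def2-SVP in the gas phase. The blind forecast of -70.0 kcal/mol for the reaction energy in electronic energy between the separate, relaxed molecules of the two sides at ωB97M-V/def2-TZVP//B3LYP-D3(BJ)/def2-SVP in the gas phase came out 24.0 kcal/mol too high.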